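What can you say about this barrier before anything is computed for this molecule? Begin with the drawings. The reactant is `[H]/N=C1\OC[C@@H:9]1[NH2:7]`, the product `N=C1OC[C-:9]1[NH3+:7]`. In the reactant you see a ring of four atoms holding one oxygen, with an imine nitrogen attached outside it. C9 is a ring carbon, and it carries both the hydrogen H9 and the amino nitrogen N7. What changes? Two bonds, and you can name them from the labels. C9-H9 breaks. N7-H9 forms. H9 moves from a carbon to the nitrogen next door, and C9 stays bonded to N7 throughout. In the product as drawn, C9 bears a formal negative charge and N7 a formal positive one. How many atoms take part at the saddle point? Three: C9, H9 and N7 form a ring of three reacting atoms.

Now step back from the molecule. Which other reactions make the same change of bonds, and how were they picked?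

The class is defined by the bonds that form and break (N7-H9 forms, and C9-H9 breaks), by one reactant molecule and by the data set of Grambow, Pattanaik and Green, computed anew at B3LYP-D3(BJ)/def2-SVP; nothing else is shared by rule. The numbers of the class are counted over 52 of the reactions of this class from the data set of Grambow, Pattanaik and Green that we have computed anew, drawn by lot, each with a path of our own that joins its two ends.

Before you hear an energy you need the convention: energies are given in electronic energy at ωB97M-V/def2-TZVP//B3LYP-D3(BJ)/def2-SVP in the gas phase, unless something else is named, and a barrier is counted from the minimum at the reactant end of the path. With that settled, the anchor is a median barrier of the class of 69.9 kcal/mol in electronic energy above the minimum at the reactant end of the path. Keep in mind what that number is: a median over a set of reactions, and not this reaction's barrier.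

How does the median turn into a forecast for our molecule? You take this reaction out of the set and ask the remaining ones. Done that way, the class card's estimate of 69.8 kcal/mol for the barrier in electronic energy above the minimum at the reactant end of the path at ωB97M-V/def2-TZVP//B3LYP-D3(BJ)/def2-SVP in the gas phase, made without this reaction, came out 4.8 kcal/mol too low. How good is this procedure across the set itself? Repeating it member by member yields a mean absolute error of 6.9 kcal/mol for the card's own estimate of the barrier in electronic energy (the median of the other members), each member left out in turn. You can also count the close calls: for 13% of the members the left-out estimate lies within two kcal/mol of the calculated barrier.

Now turn to the molecule's own path. For the transfer of H9, the calculation finds a barrier of 74.6 kcal/mol in electronic energy above the minimum at the reactant end of the path at ωB97M-V/def2-TZVP//B3LYP-D3(BJ)/def2-SVP in the gas phase. And where does the path end? The charge-separated product lies at a reaction energy of 49.1 kcal/mol in electronic energy between the minima at the two ends of the path at ωB97M-V/def2-TZVP//B3LYP-D3(BJ)/def2-SVP in the gas phase. As for the place of the saddle point along the path, this is a late transition state.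

The same game can be played with geometry. How long are the two reacting bonds at the saddle points of the set? For the bond to nitrogen you have a median N7-H9 length of 1.18 Å at the transition states of the class and a 90th-percentile N7-H9 length of 1.27 Å. For the bond to carbon the spread runs between a 10th-percentile C9-H9 length of 1.35 Å and a 90th-percentile C9-H9 length of 1.57 Å. What do these say for our case, again with this reaction taken out? On the nitrogen side, the class card's estimate of 1.18 Å for N7-H9 at the transition state, made without this reaction, came out 0.02 Å too long. On the carbon side, the class card's estimate of 1.39 Å for C9-H9 at the transition state, made without this reaction, came out exactly right. The optimised saddle point itself has lengths of 1.16 Å for N7-H9 and 1.39 Å for C9-H9 at the transition state.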